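What stands on each side of this step, and which bonds change in it?

Start with the groups at the reacting atoms, as drawn: `COC(=O)CS[C:5]([O:8][CH2:6][CH:3]=[CH2:1])=[S:9]>>COC(=O)CS[C:5](=[O:8])[S:9][CH2:1][CH:3]=[CH2:6]`.

As drawn, from left to right, this step is a [3,3] rearrangement of an O-allylic thiono compound to the S-allylic thiolo compound, drawn as one step.

Take the left side, `[CH2:1]=[CH:3][CH2:6][O:8][C:5](=[S:9])SCC(=O)OC`, atom by atom. Its carbon C5 is double-bonded to S9 and single-bonded to O8, and O8 carries an allyl group through the methylene carbon C6. Within that allyl group, C6 is joined to the inner carbon C3, and C3 is double-bonded to the terminal methylene carbon C1. C5 also bears a further sulfur atom, and a methylene group links that sulfur to a methyl ester.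

The right side, `[CH2:6]=[CH:3][CH2:1][S:9][C:5](=[O:8])SCC(=O)OC`, is a carbonyl compound with the allyl group on sulfur. The new bond there is S9-C1, and O8-C6 is gone. Around C5, C5-O8 rises to a double bond and S9-C5 drops to a single bond. Along the allyl chain, C6-C3 rises to a double bond and C3-C1 drops to a single bond. C1 is now the carbon attached to sulfur, and C6 is the terminal methylene carbon.

Everything here is at B3LYP-D3(BJ)/def2-SVP in the gas phase, the geometries and harmonic frequencies too; in this class one molecule becomes another; the two reaction energies told here are taken between the reactant and the product, each at its lowest located minimum, as the product side's energy less the reactant side's. For this step the calculation gives a reaction energy of -12.9 kcal/mol in electronic energy and of -13.7 kcal/mol with zero-point energy: its correction is -0.8 kcal/mol. Every vibration keeps some energy even at absolute zero, its zero-point energy; the number of molecules stays the same, so no free motion is traded for vibration: the correction comes from vibrations that have grown stiffer or softer. Whatever the class, over 14,077 computed steps in which one molecule becomes another, the largest with 26 non-hydrogen atoms, the middle one of the corrections is 0.0 kcal/mol; four in five stay between -0.9 kcal/mol and +1.8 kcal/mol; for a step whose class is not counted, that gives: the electronic reaction energy as it stands, margin 1.8 kcal/mol. Within the class, over 344 counted steps, the correction has its median at -0.8 kcal/mol; -1.0 kcal/mol to -0.7 kcal/mol holds four of five; this step lies inside that range. To estimate the reaction energy with zero-point energy of a further step of this class, take 0.8 kcal/mol off its electronic reaction energy and allow 0.2 kcal/mol, that range's farthest reach from its median; the two margins come from how far the corrections scatter; the error of the level itself is in neither. Worked on this step, the rule by the count of molecules keeps -12.9 kcal/mol; computed: -13.7 kcal/mol; 0.8 kcal/mol apart, inside the count's margin of 1.8 kcal/mol. With the class's median, -12.9 kcal/mol less 0.8 kcal/mol, the estimate for this step, -13.7 kcal/mol, meets the computed value to the tenth; of the two the class's rule lands nearer.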